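Look at what the drawing carries before any energy is named: `CCC(=O)/[C:6](=[CH:1]\COC[CH:4]=[CH2:7])[CH:3]=[CH2:5]>>CCC(=O)[C:6]1=[CH:3][CH2:5][CH2:7][C@@H:4]2COC[C@H:1]21`. As drawn, from left to right, this step is an intramolecular Diels-Alder reaction. C6 bears a ketone group with an ethyl arm and is bonded to both C1 and C3. C1 carries a methylene that leads through the ether oxygen and a second methylene to C4, and C4 is double-bonded to the methylene end C7. The other methylene end, C5, is double-bonded to C3.

Two bonds form, C1-C4 and C5-C7. C1-C6, C3-C5 and C4-C7 each drop to a single bond, and C6-C3 rises to a double bond. The product as drawn holds a six-membered ring of carbon atoms fused to a five-membered ring with one oxygen. At the saddle point the ring fusion is trans.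

A sceptic asks what a barrier means before its level is known. The saddle point and the minima on both sides were optimised at B3LYP-D3(BJ)/def2-SVP, and every other level here is a single point on those geometries. How high is the barrier on each level? And how far does each value stand from the geometry's own? Here the level is B3LYP-D3(BJ)/def2-SVP in the gas phase, energies are told in electronic energy and a barrier is measured from the reactant at its lowest located minimum, save where something else is named.

The geometry's own level gives the step a barrier of 17.4 kcal/mol in electronic energy above the reactant at its lowest located minimum at B3LYP-D3(BJ)/def2-SVP in the gas phase. A first single point brings a barrier of 21.1 kcal/mol in electronic energy above the reactant at its lowest located minimum at B3LYP/def2-SVP//B3LYP-D3(BJ)/def2-SVP in the gas phase. With another basis set comes a barrier of 20.8 kcal/mol in electronic energy above the reactant at its lowest located minimum at B3LYP/6-31G(d)//B3LYP-D3(BJ)/def2-SVP in the gas phase. A second functional enters with a barrier of 14.6 kcal/mol in electronic energy above the reactant at its lowest located minimum at PBE0-D3(BJ)/def2-SVP//B3LYP-D3(BJ)/def2-SVP in the gas phase. Its partner with another basis set brings a barrier of 16.4 kcal/mol in electronic energy above the reactant at its lowest located minimum at PBE0-D3(BJ)/def2-TZVP//B3LYP-D3(BJ)/def2-SVP in the gas phase. The last single point gives a barrier of 22.0 kcal/mol in electronic energy above the reactant at its lowest located minimum at M06-2X/def2-TZVP//B3LYP-D3(BJ)/def2-SVP in the gas phase.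

What about the other end of the path? In the same order, the calculation opens with a reaction energy that comes to -40.5 kcal/mol in electronic energy between the reactant and the product, each at its lowest located minimum at B3LYP-D3(BJ)/def2-SVP in the gas phase. Then stands a reaction energy that comes to -38.5 kcal/mol in electronic energy between the reactant and the product, each at its lowest located minimum at B3LYP/def2-SVP//B3LYP-D3(BJ)/def2-SVP in the gas phase. Beside it comes a reaction energy that comes to -38.6 kcal/mol in electronic energy between the reactant and the product, each at its lowest located minimum at B3LYP/6-31G(d)//B3LYP-D3(BJ)/def2-SVP in the gas phase. The next entry is a reaction energy that comes to -51.7 kcal/mol in electronic energy between the reactant and the product, each at its lowest located minimum at PBE0-D3(BJ)/def2-SVP//B3LYP-D3(BJ)/def2-SVP in the gas phase. After that comes a reaction energy that comes to -46.6 kcal/mol in electronic energy between the reactant and the product, each at its lowest located minimum at PBE0-D3(BJ)/def2-TZVP//B3LYP-D3(BJ)/def2-SVP in the gas phase. The list closes on a reaction energy that comes to -40.1 kcal/mol in electronic energy between the reactant and the product, each at its lowest located minimum at M06-2X/def2-TZVP//B3LYP-D3(BJ)/def2-SVP in the gas phase.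

Now the remaining question, the distance of each barrier from the reference. To begin, in electronic energy in the gas phase, the change from B3LYP-D3(BJ)/def2-SVP to B3LYP/def2-SVP//B3LYP-D3(BJ)/def2-SVP raises the barrier, counted from the reactant at its lowest located minimum, by 3.7 kcal/mol. For the next basis set, in electronic energy in the gas phase, the change from B3LYP-D3(BJ)/def2-SVP to B3LYP/6-31G(d)//B3LYP-D3(BJ)/def2-SVP raises the barrier, counted from the reactant at its lowest located minimum, by 3.4 kcal/mol (this shift includes the effect of dropping the dispersion correction). Turning to the second functional, in electronic energy in the gas phase, the change from B3LYP-D3(BJ)/def2-SVP to PBE0-D3(BJ)/def2-SVP//B3LYP-D3(BJ)/def2-SVP lowers the barrier, counted from the reactant at its lowest located minimum, by 2.8 kcal/mol. Beside that, in electronic energy in the gas phase, the change from B3LYP-D3(BJ)/def2-SVP to PBE0-D3(BJ)/def2-TZVP//B3LYP-D3(BJ)/def2-SVP moves the barrier, counted from the reactant at its lowest located minimum, by 1.0 kcal/mol: the two values count as about the same. Finally, in electronic energy in the gas phase, the change from B3LYP-D3(BJ)/def2-SVP to M06-2X/def2-TZVP//B3LYP-D3(BJ)/def2-SVP raises the barrier, counted from the reactant at its lowest located minimum, by 4.6 kcal/mol.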